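The five-membered ring of `C[B:9](C)[C@@H:3]1[CH:4]=[CH:2][CH:5]=[C:6]1c1cccc(F)c1` carries two groups. The dimethylboryl group stands on C3, the one saturated ring carbon, which also bears a hydrogen. C3 has two ring neighbours. C4 bears a hydrogen and no other group, and it is doubly bonded to C2. C6 bears the meta-fluorophenyl ring, and it is doubly bonded to C5. The two double bonds are linked through the single bond C2-C5. Boron can leave C3 for either neighbour, and these two moves make the fork. The shift away from the group is drawn as `C[B:9](C)[C@@H:3]1[CH:4]=[CH:2][CH:5]=[C:6]1c1cccc(F)c1>>C[B:9](C)[C@H:4]1[CH:3]=[C:6](c2cccc(F)c2)[CH:5]=[CH:2]1`. Here the B9-C4 bond forms and the B9-C3 bond breaks. C3-C6 and C2-C5 rise to double bonds, while C4-C2 and C5-C6 drop to single bonds. In the product the aryl ring still stands on a doubly bonded carbon, C6. The shift onto the substituted carbon is drawn as `C[B:9](C)[C@H:3]1[CH:4]=[CH:2][CH:5]=[C:6]1c1cccc(F)c1>>C[B:9](C)[C@@:6]1(c2cccc(F)c2)[CH:3]=[CH:4][CH:2]=[CH:5]1`. Either enantiomer can take either path, though this drawing happens to start from the mirror image of the reactant shown above. Here the B9-C6 bond forms and the B9-C3 bond breaks. C3-C4 and C5-C2 rise to double bonds, while C6-C5 and C2-C4 drop to single bonds. In this product C6 is saturated and carries both boron and the aryl ring. From the structures one would expect the move to C4 to be the unencumbered direction. The forecaster reasoned that the new bond would form at a carbon bearing hydrogen, and that the aryl group would stay in conjugation with the diene. A move to C6 was expected to carry two penalties. The forecaster argued that boron would have to bond to a carbon already holding the aryl group, and that the methyl groups and the aryl ring would press on one another at that centre. The forecaster reasoned that making C6 tetrahedral would pull the aryl group out of conjugation with the ring, and that the transition state would inherit part of that cost. The forecaster judged that any stabilisation of partial charge at C6 by the aryl group would be too weak to outweigh these penalties. The forecaster expected that the shift away from the group would have the lower barrier, and it also guessed the size of the gap. Barriers are counted from the reactant at its lowest located minimum; unless something else is named they are given in electronic energy, in the gas phase, at ωB97M-V/def2-TZVP//B3LYP-D3(BJ)/def2-SVP. The blind forecast that the shift away from the group path would have the lower barrier holds: the barrier in electronic energy above the reactant at its lowest located minimum at ωB97M-V/def2-TZVP//B3LYP-D3(BJ)/def2-SVP in the gas phase on the shift onto the substituted carbon path, 7.4 kcal/mol, is higher than that on the shift away from the group path, 3.9 kcal/mol. On the size of the gap, the blind forecast of 3.0 kcal/mol for the gap by which the shift away from the group path would lie below the other, both barriers taken in electronic energy above the reactant at its lowest located minimum at ωB97M-V/def2-TZVP//B3LYP-D3(BJ)/def2-SVP in the gas phase, came out 0.5 kcal/mol too small, which counts as a hit. The shift away from the group path is favoured over the shift onto the substituted carbon path, of the paths computed, and the barrier in electronic energy above the reactant at its lowest located minimum at ωB97M-V/def2-TZVP//B3LYP-D3(BJ)/def2-SVP in the gas phase of the shift away from the group path lies 3.5 kcal/mol below that of the shift onto the substituted carbon path. The next question concerns the two boron-carbon distances on each path and the charges around them. Bond orders are Wiberg bond orders in the IAO basis and charges are IAO charges, at B3LYP-D3(BJ)/def2-SVP. The optimised structure on the path to C4 has lengths of 1.76 Å for B9-C4 and 1.81 Å for B9-C3 at the transition state of the shift away from the group path, and the transition state of the shift away from the group path is central. The path to C6 shows lengths of 1.76 Å for B9-C6 and 1.87 Å for B9-C3 at the transition state of the shift onto the substituted carbon path, and the transition state of the shift onto the substituted carbon path is late. For the bond common to both paths, B9-C3 at the transition state of the shift onto the substituted carbon path, 1.87 Å, is longer than that bond at the transition state of the shift away from the group path, 1.81 Å. Charges come next. The two paths are about the same in the charge on B9 and the charge on C3, all at the transition state. At the carbon that receives boron, the calculation finds a charge of -0.20 e on C4 at the transition state of the shift away from the group path, beside a charge of -0.06 e on C6 at the transition state of the shift onto the substituted carbon path. The products come next. The reaction energy in electronic energy between the separate, relaxed molecules of the two sides at ωB97M-V/def2-TZVP//B3LYP-D3(BJ)/def2-SVP in the gas phase on the shift away from the group path, 1.6 kcal/mol, is lower than that on the shift onto the substituted carbon path, 5.8 kcal/mol. Last comes the comparison at the level used for the geometries: the barrier in electronic energy above the reactant at its lowest located minimum at B3LYP-D3(BJ)/def2-SVP in the gas phase on the shift away from the group path, 5.0 kcal/mol, is lower than that on the shift onto the substituted carbon path, 9.7 kcal/mol.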